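`CC(C)C[C:7]#[N+:5][S-:8].CS[CH:4]=[CH2:1]>>CS[C@H:4]1[C:7](CC(C)C)=[N:5][S:8][CH2:1]1`

`Fc1ccccc1[C:7]#[N+:5][S-:8].CS[CH:4]=[CH2:1]>>CS[C@@H:4]1[C:7](c2ccccc2F)=[N:5][S:8][CH2:1]1`

The two reactions shown share their class: either one, taken from left to right as drawn, is a 1,3-dipolar cycloaddition of a nitrile sulfide to an alkene.

The single change between the two reactions is the group on C7: an isobutyl group in the isobutyl member, a 2-fluorophenyl group in the 2-fluorophenyl member. On the left-hand side of each reaction stand two molecules. One is the nitrile sulfide, in which C7 is triply bonded to N5, N5 carries a formal positive charge and S8 a formal negative charge. The other is methyl vinyl sulfide, whose C4 bears the methylthio group and is doubly bonded to the terminal methylene carbon C1. On the right-hand side stands one molecule, a five-membered ring of C1, S8, N5, C7 and C4. It has two bonds that the left-hand side lacks: C7-C4 and S8-C1. No bond is gone in either reaction. C4-C1 drops to a single bond, C7-N5 is drawn as a double bond in the ring, and the formal charges on N5 and S8 are gone. The changed group sits directly on C7, an atom whose bonds change, on both sides: on the left-hand side at the carbon end of the nitrile sulfide, on the right-hand side at the ring carbon doubly bonded to N5 and singly bonded to C4.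

Lower means further towards the negative; at 1.0 kcal/mol or less apart, two reaction energies are too close to call; a reaction energy is, for both members, the difference between the separate, relaxed molecules of the two sides, left-hand side subtracted from right-hand side; the reaction energies compared come from the single level B3LYP-D3(BJ)/def2-SVP, for the gas phase; the same structures, optimised at B3LYP-D3(BJ)/def2-SVP, are used for both kinds of energy, and the harmonic frequencies come from that level; a molecule's zero-point-corrected energy takes in, beside the electronic energy, the energy that its harmonic vibrations keep at absolute zero. The reaction energies in electronic energy are -43.5 kcal/mol (the isobutyl member) and -44.6 kcal/mol (the 2-fluorophenyl member): the 2-fluorophenyl member is lower in reaction energy by 1.1 kcal/mol. In the zero-point-corrected energy the reaction energy of the isobutyl member is -40.0 kcal/mol and that of the 2-fluorophenyl member -41.0 kcal/mol; neither is named as the lower, since 1.0 kcal/mol is too close to call. The difference, the 2-fluorophenyl member's reaction energy less the isobutyl member's, is what a formal exchange would cost or give: the 2-fluorophenyl member's reaction forwards together with the isobutyl member's backwards. From electronic energy to the zero-point-corrected energy, +3.5 kcal/mol is the shift of the isobutyl member's reaction energy and +3.6 kcal/mol that of the 2-fluorophenyl member's; with its sign, the difference is -1.1 kcal/mol before and -1.0 kcal/mol after the change, 0.1 kcal/mol apart. The count for this class covers 1,131 pairs built from 621 reactions: one reaction energy shifts by 3.9 kcal/mol and a pair's difference by 0.3 kcal/mol (median sizes); in eight pairs out of ten the difference changes by 0.7 kcal/mol at most; ranking is possible in electronic energy for 879 pairs: in the zero-point-corrected energy the ranking comes out the same in 833, opposite in none, too close to call in 46; that count includes this pair. On a further pair from this class, the difference in the zero-point-corrected energy can be put equal to the one in electronic energy, a rule that is off by 0.7 kcal/mol or less eight times out of ten; the ranking is kept in 833 of 879 ranked pairs; the 0.3 kcal/mol of a difference compares with 3.9 kcal/mol for a reaction energy on its own: at least double; agreement between the two settings is counted; the accuracy of the harmonic treatment is a separate matter. This pair's own difference changes by 0.1 kcal/mol between the two settings, within the rule's 0.7 kcal/mol; the 2-fluorophenyl member lies lower in electronic energy, while in the zero-point-corrected energy no lower member can be named.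

How often such an estimate holds was counted on some computed cases of the class; for further cases it may hold less often.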